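Which bonds have to be made and which broken, between which named atoms, in `[CH3:1][OH:7].C[C:5](C)=[N:8]CC#N>>[CH2:1]=[O:7].C[CH:5](C)[NH:8]CC#N`? As drawn, from left to right, this step is an uncatalysed transfer of two hydrogens from an alcohol to an imine. Two bonds are new on the product side, H1-C5 and H7-N8, and two are gone, H1-C1 and O7-H7. The left side holds methanol, `[CH3:1][OH:7]`: C1 carries three hydrogens, H1 among them, and O7 carries H7. Its partner is the imine `C[C:5](C)=[N:8]CC#N`, in which C5 carries two methyl groups and a double bond to N8, and N8 carries a cyanomethyl group, a methylene joined to a cyano group. The right side holds formaldehyde, `[CH2:1]=[O:7]`, where C1-O7 rises to a double bond, and the amine `C[CH:5](C)[NH:8]CC#N`, where C5-N8 drops to a single bond. In the amine, C5 bears the former H1 and the two methyl groups, and N8 bears the former H7 and the cyanomethyl group. Reaction energies are differences between the separate, relaxed molecules of the two sides; all energies are electronic energies in the gas phase; one set of geometries, optimised at B3LYP-D3(BJ)/def2-SVP, serves both levels. From B3LYP-D3(BJ)/def2-SVP to ωB97M-V/def2-TZVP this step's reaction energy goes from -1.9 kcal/mol to 0.1 kcal/mol: a shift of +2.0 kcal/mol; the two levels give the reaction energy opposite signs. Among the 168 steps counted for this class, shifts run from +0.2 kcal/mol to +2.8 kcal/mol in eight cases of ten, with a median of +1.7 kcal/mol; among those counted, this step lies inside that span. Given a further step of the class, its reaction energy at B3LYP-D3(BJ)/def2-SVP plus 1.7 kcal/mol stands for the one at ωB97M-V/def2-TZVP, with a margin of 1.5 kcal/mol, as far as that span reaches from the median; such a margin covers the move from one level to the other and says nothing of the error left at the second. On this step: -1.9 kcal/mol plus 1.7 kcal/mol gives -0.2 kcal/mol; at ωB97M-V/def2-TZVP the calculation gives 0.1 kcal/mol, a gap of 0.3 kcal/mol, inside the margin.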